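Two new bonds have to form between the diene `C/[CH:1]=[CH:3]\[CH:9]=[CH2:4]` and the aldehyde `COC(=O)C[CH:5]=[O:8]`, one to C5 and one to O8. C5 is the aldehyde carbon and O8 its oxygen. The diene offers C1 and C4 as its ends: C1 carries the methyl group, C4 is a methylene end. That leaves two pairings. In the ortho pairing, C1-C5 forms and C4-O8 forms. In the meta pairing, C4-C5 forms and C1-O8 forms. Nothing drawn breaks outright: with either pairing C5-O8 drops to a single bond, C1-C3 and C9-C4 drop to single bonds, and C3-C9 rises to a double bond.

Each pairing goes by two names, endo and exo, with identical bonds. That gives four paths from one pair of molecules: endo ortho, exo meta, endo meta, exo ortho. Drawn with labels, the ortho pairing is `C/[CH:1]=[CH:3]\[CH:9]=[CH2:4].COC(=O)C[CH:5]=[O:8]>>COC(=O)C[C@@H:5]1[C@@H:1](C)[CH:3]=[CH:9][CH2:4][O:8]1` and the meta pairing is `C/[CH:1]=[CH:3]\[CH:9]=[CH2:4].COC(=O)C[CH:5]=[O:8]>>COC(=O)C[C@H:5]1[CH2:4][CH:9]=[CH:3][C@@H:1](C)[O:8]1`. Every product has a new ring of six atoms. The ester side chain stays on C5 and the methyl group stays on C1. In the ortho products C1 is bonded to C5; in the meta products C1 is bonded to O8.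

Open questions. How far have the new bonds come at each transition state? Which of the four paths has the smallest barrier? Do the reaction energies go with the barriers?

On each path the reacting atoms form a ring of six atoms at the transition state. One note for the progress figures: the bond orders are of Wiberg's kind, in the IAO basis, at B3LYP-D3(BJ)/def2-SVP.

Start with endo ortho. Its saddle point shows C1-C5 at 2.04 Å and C4-O8 at 2.01 Å at the transition state of the endo ortho path. There C1-C5 stands at 49% of its change in bond order, and C4-O8 stands at 39% of its change in bond order.

Next, exo meta, with the other pairing. Here the saddle point shows C4-C5 at 2.05 Å and C1-O8 at 2.10 Å at the transition state of the exo meta path. There C4-C5 stands at 47% of its change in bond order, and C1-O8 stands at 31% of its change in bond order.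

Endo meta keeps that pairing, and its saddle point has C4-C5 at 2.05 Å and C1-O8 at 2.07 Å at the transition state of the endo meta path. There C4-C5 stands at 47% of its change in bond order, and C1-O8 stands at 34% of its change in bond order.

Exo ortho returns to the ortho pairing, with C1-C5 at 2.10 Å and C4-O8 at 2.01 Å at the transition state of the exo ortho path. There C1-C5 stands at 46% of its change in bond order, and C4-O8 stands at 39% of its change in bond order.

Now the heights of these four saddle points. For the energies from here on, unless the sentence names something else, read every energy as electronic energy at ωB97M-V/def2-TZVP on geometries from B3LYP-D3(BJ)/def2-SVP in the gas phase and every barrier as measured from the separated molecules. Set side by side in the calculation, in rising order of the barrier in electronic energy above the separated molecules at ωB97M-V/def2-TZVP//B3LYP-D3(BJ)/def2-SVP in the gas phase: the endo meta path, 25.9 kcal/mol; the endo ortho path, 27.1 kcal/mol, and the exo meta path, 27.6 kcal/mol, about the same; the exo ortho path, 29.9 kcal/mol.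

Taking the two endo paths, the barrier in electronic energy above the separated molecules at ωB97M-V/def2-TZVP//B3LYP-D3(BJ)/def2-SVP in the gas phase of the endo meta path lies 1.2 kcal/mol below that of the endo ortho path. On that choice of pairing, the endo meta path is favoured over the endo ortho path, of the paths computed. Within the meta pairing, the barrier in electronic energy above the separated molecules at ωB97M-V/def2-TZVP//B3LYP-D3(BJ)/def2-SVP in the gas phase of the endo meta path lies 1.7 kcal/mol below that of the exo meta path. Across both changes of name, the barrier in electronic energy above the separated molecules at ωB97M-V/def2-TZVP//B3LYP-D3(BJ)/def2-SVP in the gas phase of the exo ortho path lies 4.0 kcal/mol above that of the endo meta path.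

Where does each saddle point sit along its own path? For the endo paths, the transition state of the endo ortho path is central, and the transition state of the endo meta path is central. For the exo paths, the transition state of the exo meta path is early, and the transition state of the exo ortho path is central.

Now the products. Endo ortho ends at `COC(=O)C[C@H]1OCC=C[C@@H]1C` with a reaction energy on the endo ortho path of -28.4 kcal/mol in electronic energy between the separate, relaxed molecules of the two sides at ωB97M-V/def2-TZVP//B3LYP-D3(BJ)/def2-SVP in the gas phase.

Exo meta ends at `COC(=O)C[C@H]1CC=C[C@@H](C)O1` with a reaction energy on the exo meta path of -31.9 kcal/mol in electronic energy between the separate, relaxed molecules of the two sides at ωB97M-V/def2-TZVP//B3LYP-D3(BJ)/def2-SVP in the gas phase.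

Endo meta ends at `COC(=O)C[C@H]1CC=C[C@H](C)O1` with a reaction energy on the endo meta path of -30.9 kcal/mol in electronic energy between the separate, relaxed molecules of the two sides at ωB97M-V/def2-TZVP//B3LYP-D3(BJ)/def2-SVP in the gas phase.

Exo ortho ends at `COC(=O)C[C@@H]1OCC=C[C@@H]1C` with a reaction energy on the exo ortho path of -28.9 kcal/mol in electronic energy between the separate, relaxed molecules of the two sides at ωB97M-V/def2-TZVP//B3LYP-D3(BJ)/def2-SVP in the gas phase.

Does the reaction energy go along with the barrier here?

Among the four paths, in every pair that differs in both, the lower barrier in electronic energy above the separated molecules at ωB97M-V/def2-TZVP//B3LYP-D3(BJ)/def2-SVP in the gas phase goes with the lower reaction energy between the separate, relaxed molecules of the two sides; in two further pairs the barrier differs though the reaction energy does not.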